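`[N:1]#[C:7][CH2:2][O:6][CH2:4][C:8]#[N:5]`

One new bond has to be made, N5-N1, and two have to be broken, C2-C7 and C4-O6. The reactant `[N:1]#[C:7][CH2:2][O:6][CH2:4][C:8]#[N:5]` is an ether whose oxygen O6 carries two methylene groups, C2 and C4, each bearing a cyano group. In the products `[N+:1]([N:5]=[C:8]=[CH2:4])#[C-:7]` and `[O:6]=[CH2:2]` the atoms are distributed anew. O6 stays with C2, and O6-C2 rises to a double bond in the carbonyl fragment. C4 stays with C8, and C8-C4 rises to a double bond, while N5-C8 drops to a double bond. The cyano group of N1 and C7 is released from C2 and is attached through N1 to N5, so that C7 ends as a terminal carbon with a formal negative charge and N1 carries a formal positive charge. The whole step is written `[N:1]#[C:7][CH2:2][O:6][CH2:4][C:8]#[N:5]>>[N+:1]([N:5]=[C:8]=[CH2:4])#[C-:7].[O:6]=[CH2:2]`. At the saddle point the reacting atoms form a ring of seven atoms.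

A case of this kind raises questions that the drawn structures leave open. How high is the barrier for a step that cleaves two bonds of the ether and joins two nitrogen atoms? How much does the number move when the stationary points are kept and only the level changes? What part does the dispersion term play? To fix the terms of the discussion, the level is B3LYP-D3(BJ)/def2-SVP in the gas phase and the energies are given in electronic energy, unless something else is named; a barrier is counted from the minimum at the reactant end of the path.

For the climb to the saddle point, the calculation gives that the barrier in electronic energy above the minimum at the reactant end of the path in the gas phase, always with the saddle point and the minima on both sides as optimised at B3LYP-D3(BJ)/def2-SVP, comes to 101.9 kcal/mol at B3LYP-D3(BJ)/def2-SVP, 103.0 kcal/mol at B3LYP/def2-SVP and 113.9 kcal/mol at M06-2X/def2-TZVP.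

The energy of the products relative to the reactant is treated separately. The calculation gives a reaction energy of 68.6 kcal/mol in electronic energy between the minima at the two ends of the path at B3LYP-D3(BJ)/def2-SVP in the gas phase. The next level, taken on the same stationary points, yields a reaction energy of 68.4 kcal/mol in electronic energy between the minima at the two ends of the path at B3LYP/def2-SVP//B3LYP-D3(BJ)/def2-SVP in the gas phase. The third level in the series yields a reaction energy of 74.5 kcal/mol in electronic energy between the minima at the two ends of the path at M06-2X/def2-TZVP//B3LYP-D3(BJ)/def2-SVP in the gas phase.

What remains is the displacement of the barrier against the level of the geometries. For the dispersion term the calculation finds that at B3LYP-D3(BJ)/def2-SVP, in electronic energy, the D3(BJ) dispersion term lowers the barrier, counted from the minimum at the reactant end of the path, by 1.1 kcal/mol. For the remaining level the calculation finds that going from B3LYP-D3(BJ)/def2-SVP to M06-2X/def2-TZVP//B3LYP-D3(BJ)/def2-SVP, in electronic energy in the gas phase, raises the barrier, counted from the minimum at the reactant end of the path, by 12.0 kcal/mol.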